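`C[CH2:9][OH:3].FC(F)[C:6](C1OCCO1)=[O:8]>>C[CH:9]=[O:3].FC(F)[C@@H:6](C1OCCO1)[OH:8]`

`C[CH2:9][OH:3].COc1ccccc1[C:6](C(F)F)=[O:8]>>C[CH:9]=[O:3].COc1ccccc1[C@H:6](C(F)F)[OH:8]`

Taken from left to right as drawn, the one reaction is an uncatalysed transfer of two hydrogens from an alcohol to a carbonyl group and so is the other.

Single change between the two: the group on C6. The 1,3-dioxolan-2-yl member has a saturated five-membered ring there, joined to C6 through the ring carbon that lies between the two ring oxygens. The 2-methoxyphenyl member has a benzene ring there instead, with the methoxy group on the ring carbon next to the one joined to C6.

Left-hand side of each member: ethanol, where C9 bears H9 and O3 bears H3, plus a ketone, where C6 is double-bonded to O8 and also carries a difluoromethyl group. Right-hand side of each: acetaldehyde plus a secondary alcohol, where C6 bears the former H9 and O8 bears the former H3. Note for later: as drawn, that C6 now has four different groups and one definite configuration.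

New on the right: H9-C6 and H3-O8. Gone from the left: H9-C9 and O3-H3. C9-O3 rises to a double bond, and C6-O8 drops to a single bond.

Where the changed group sits: directly on C6 on both sides, so on an atom whose bonds change, and next to O8 and H9 on the right. C9 and O3 stand in the other molecule on both sides, so no chain of bonds links them to the group.

The four numbers rest on the structures optimised at B3LYP-D3(BJ)/def2-SVP; for both members the reaction energy is taken between the separate, relaxed molecules of the two sides, right-hand side less left-hand side; the reaction energies compared are electronic ones, for the gas phase; lower means more negative or less positive, and a lower member is named only where the two differ by more than 1.0 kcal/mol.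

At B3LYP/def2-SVP, -9.8 kcal/mol is computed as the reaction energy of the 1,3-dioxolan-2-yl member, -3.3 kcal/mol as that of the 2-methoxyphenyl member; the difference comes to 6.5 kcal/mol, and the lower value belongs to the 1,3-dioxolan-2-yl member.

At B3LYP-D3(BJ)/def2-SVP the reaction energy of the 1,3-dioxolan-2-yl member is -10.5 kcal/mol and that of the 2-methoxyphenyl member -4.2 kcal/mol; the 1,3-dioxolan-2-yl member's reaction energy is the lower of the two, by 6.3 kcal/mol.

The 2-methoxyphenyl member's reaction energy less the 1,3-dioxolan-2-yl member's equals the energy of an exchange on paper, in which the 2-methoxyphenyl member's reaction runs forwards and the 1,3-dioxolan-2-yl member's backwards.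

From B3LYP/def2-SVP to B3LYP-D3(BJ)/def2-SVP, -0.7 kcal/mol is the shift of the 1,3-dioxolan-2-yl member's reaction energy and -0.9 kcal/mol that of the 2-methoxyphenyl member's; the difference between the two changes by 0.2 kcal/mol, from +6.5 kcal/mol to +6.3 kcal/mol.

The count for this class covers 249 pairs built from 225 reactions: one reaction energy shifts by 0.6 kcal/mol and a pair's difference by 0.2 kcal/mol (median sizes); in eight pairs out of ten the difference changes by 0.4 kcal/mol at most; 162 pairs can be ranked at B3LYP/def2-SVP, and at B3LYP-D3(BJ)/def2-SVP the ranking is unchanged in 152, reversed in none and lost, as too close, in 10; this pair is part of that count.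

For a pair of the class that was not counted, estimate the difference at B3LYP-D3(BJ)/def2-SVP by the one at B3LYP/def2-SVP; eight times out of ten the two lie within 0.4 kcal/mol; the lower member stays the lower in 152 of 162 pairs that can be ranked; the 0.2 kcal/mol of a difference compares with 0.6 kcal/mol for a reaction energy on its own: at least double; the accuracy of either level is not what these counts test.

The rule, applied to this pair, misses by 0.2 kcal/mol, within the 0.4 kcal/mol allowed; the ranking is the same both times: the 1,3-dioxolan-2-yl member lies lower at B3LYP/def2-SVP and at B3LYP-D3(BJ)/def2-SVP.

How often such an estimate holds was counted on some computed cases of the class; for further cases it may hold less often.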